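`[H]/[N:6]=[C:5](\C)C1[CH2:8][CH:7]1[NH2:4]`

Start with the drawing: the amino group N4 sits on ring carbon C7 of a cyclopropane, and the neighbouring unlabelled ring carbon carries the imine carbon C5, as in `[H]/[N:6]=[C:5](\C)C1[CH2:8][CH:7]1[NH2:4]>>[H]/[N:4]=[CH:7]/C1[C:5](C)([NH2:6])[CH2:8]1`. The bonds that change in this step: a carbon-carbon bond forms, a hydrogen-nitrogen bond forms, a carbon-carbon bond breaks, a hydrogen-nitrogen bond breaks, a carbon-nitrogen single bond becomes a double bond and a carbon-nitrogen double bond becomes a single bond; the members of its class, steps that start from one molecule, drawn from two public data sets and recomputed here, share this pattern. For the class it counts which bonds change and which of them share an atom, nothing else in the molecule; no member has more than 10 non-hydrogen atoms.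

Note the reactant carefully. C7 bears one hydrogen and N4, and N4 bears two hydrogens, one of them H4. C8 is the ring methylene, bonded to C7 and to the unlabelled ring carbon. C5 stands outside the ring, with a methyl group on it and a double bond to N6, and N6 bears one hydrogen. C5 and C7 are both bonded to the unlabelled ring carbon, so they lie two bonds apart through it.

Now the changes. C8 swaps partners: C7-C8 breaks and C8-C5 forms. H4 goes from nitrogen to nitrogen: N4-H4 breaks and N6-H4 forms. C7-N4 rises to a double bond, and C5-N6 drops to a single bond. At the saddle point the reacting atoms form a ring of six atoms: C5, C8, C7, N4, H4 and N6.

New in the product is a three-membered ring of C5, C8 and the unlabelled carbon, with C5 now bearing the methyl group and the amino group N6. Outside that ring stands C7, with one hydrogen and a double bond to N4, which bears one hydrogen.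

The two barriers told here count from the minimum at the reactant end of the path; in this class one molecule passes through the saddle point; all at B3LYP-D3(BJ)/def2-SVP, geometries and harmonic frequencies too, as an ideal gas at 298.15 K and 1 atm. From electronic to Gibbs free energy a barrier adds three changes: zero-point energy, thermal enthalpy, and entropy times minus the temperature. This step has an electronic barrier of 44.9 kcal/mol; in free energy it stands at 39.8 kcal/mol: a correction of -5.1 kcal/mol. One molecule keeps its translation and nearly all its rotation: the entropy term alone comes to -0.1 kcal/mol. -3.1 kcal/mol is the median correction over 39 of the class's steps, and -4.5 kcal/mol to -2.0 kcal/mol holds four in five of them; the step told here lies under that range. With only the electronic barrier of a further step in hand: take off 3.1 kcal/mol, keep 1.4 kcal/mol as margin; at least four of five counted steps lay inside. What the median correction gives here, 41.8 kcal/mol, misses the computed 39.8 kcal/mol by 2.0 kcal/mol: outside the margin. B3LYP-D3(BJ)/def2-SVP puts this step's electronic barrier too low: on the same geometries ωB97M-V/def2-TZVP gives 53.5 kcal/mol.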